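`CC[C:8](C)=[N+:4]=[N-:2].C[C:9]#[CH:5]>>CC[C@@:8]1(C)[N:4]=[N:2][C:9](C)=[CH:5]1`

`CC[C:8](C)=[N+:4]=[N-:2].CS[C:9]#[CH:5]>>CC[C@:8]1(C)[N:4]=[N:2][C:9](SC)=[CH:5]1`

The two reactions drawn here belong to one class: read from left to right, each is a 1,3-dipolar cycloaddition of a diazo compound to an alkyne.

Same in the methyl member and the methylthio member: the diazo compound. Its carbon C8 carries an ethyl and a methyl group and is joined to the central nitrogen N4, with N2 as the terminal nitrogen. The partner is a terminal alkyne in each case: C5 carries the hydrogen and C9 carries the substituent. Two bonds form, C8-C5 and N2-C9, one at each end of the chain C8, N4, N2 and one on each alkyne carbon. No bond breaks as drawn. The C8-N4 double bond drops to a single bond, and the C5-C9 triple bond ends as a double bond.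

The one group that is changed sits on C9. In the methyl member it is a methyl group, and the alkyne is propyne. In the methylthio member it is a methylthio group, attached to C9 through sulfur. C9 is a reacting atom, one end of the new N2-C9 bond: the changed group stands directly on an atom that gains a bond. Each product is a five-membered ring of C8, N4, N2, C9 and C5 with a double bond between N4 and N2. C8 keeps its ethyl and methyl groups as a ring carbon, and the varied group stays on C9.

A gap is called only where it is larger than 1.0 kcal/mol; one set of geometries, from B3LYP-D3(BJ)/def2-SVP, serves both kinds of energy, and the harmonic frequencies come from there too; both members' barriers are counted from the separated molecules; the barriers are given at B3LYP-D3(BJ)/def2-SVP, in the gas phase, all of them; 298.15 K and 1 atm, ideal gas, are the conditions of the free energies; from two separated molecules a barrier in free energy also counts the free motion that is lost when the two move as one at the saddle point, which the electronic energy leaves out.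

In electronic energy one finds a barrier of 10.3 kcal/mol for the methyl member and of 5.8 kcal/mol for the methylthio member; the methylthio member's is the lower by 4.5 kcal/mol.

In free energy, the methyl member has a barrier of 23.0 kcal/mol and the methylthio member one of 19.4 kcal/mol; the gap is 3.6 kcal/mol, and the lower barrier is the methylthio member's.

From electronic energy to free energy the methyl member's barrier moves by +12.7 kcal/mol and the methylthio member's by +13.6 kcal/mol: the gap (the methylthio member's barrier less the methyl member's) goes from -4.5 kcal/mol to -3.6 kcal/mol and so moves by 0.9 kcal/mol.

Across 327 counted pairs of 313 reactions in this class, the same change of the kind of energy moves a barrier by 12.8 kcal/mol in the median and a pair's gap by 0.6 kcal/mol, sizes without sign; eight of ten gaps move by 1.1 kcal/mol or less; 226 of the pairs have a gap that is called in electronic energy: in free energy the order is kept in 196 of these, turned round in none and too close to call in 30; this pair is one of those counted.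

For a further pair of this class, the gap in electronic energy carries over to free energy as it is, within 1.1 kcal/mol in eight cases of ten; a single barrier is another matter: its median move, 12.8 kcal/mol, is at least twice the gap's, 0.6 kcal/mol; these numbers leave aside how near the harmonic treatment comes to the truth.

This pair's own move of the gap, 0.9 kcal/mol, lies within the 1.1 kcal/mol that covers eight cases of ten; and the order stands: the lower barrier is the methylthio member's in electronic energy and in free energy.

How often such an estimate holds was counted on some computed cases of the class; for further cases it may hold less often.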